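A: The bonds in play in `C[C@:8]1([N+](=O)[O-])[CH:5]=[CH:9][CH2:2]1>>C/[C:8]([N+](=O)[O-])=[CH:5]\[CH:9]=[CH2:2]` are four: C8-C2 breaks, C8-C5 rises to a double bond, C9-C2 rises to a double bond, and C5-C9 drops to a single bond.

B: Is anything made from scratch between atoms that start unbonded?

A: Nothing of that kind: all four bonds are bonds of the ring as drawn. No hydrogen moves either.

B: Walk me round the ring in the reactant, `C[C@]1([N+](=O)[O-])C=CC1`.

A: It is a four-membered ring, C8, C5, C9, C2 and back to C8. C8 carries a methyl group and a nitro group and no hydrogen, C5 and C9 carry one hydrogen each, and C2 is the methylene. The one double bond of the ring is C5-C9, across the ring from C8-C2.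

B: C8 has four different groups on it. What becomes of that stereocentre?

A: It is gone in the product, `[CH2:2]=[CH:9]/[CH:5]=[C:8](\C)[N+](=O)[O-]`. There the four carbons form an open chain in the order C8, C5, C9, C2, a conjugated diene with C2 as its methylene end. C8 bears the methyl group and the nitro group on a double bond.

B: Does the double bond between C8 and C5 have a defined geometry as drawn?

A: Yes: the methyl group stands on the same side of it as C9, and the nitro group on the other side.

B: And the nitro group itself?

A: Its bonds stay as they are, and so do those of the methyl group. The whole change runs through the four ring carbons.

B: What does it cost to reach the saddle point between these two structures?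

A: Energies are electronic, at B3LYP-D3(BJ)/def2-SVP; the barrier is counted from the minimum at the reactant end of the path; each number in a solvent rests on single points at the gas-phase geometries and is set against the gas phase; 0.5 kcal/mol or less counts as about the same. The calculation gives the ring opening a barrier of 35.0 kcal/mol in the gas phase.

B: With the conductor-like model, acetonitrile lowers the barrier by 0.6 kcal/mol; toluene lowers it by 0.3 kcal/mol: the second counts as about the same as in the gas phase.

A: With SMD, acetonitrile lowers the barrier by 0.1 kcal/mol; toluene raises it by 0.2 kcal/mol: both count as about the same as in the gas phase.

B: The conductor-like model and SMD lie within 0.5 kcal/mol of each other in the barrier, for each solvent.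

A: Back to the atoms: C8 keeps its nitro group and its methyl group through the step.

B: Charges are IAO charges.

A: The labelled atoms are the four ring carbons as drawn, C8, C5, C9 and C2: C8-C2 breaks, C8-C5 rises to a double bond, C9-C2 rises to a double bond, and C5-C9 drops to a single bond.

B: The labelled atoms bear about as much charge, whatever its sign, at the transition state as at the reactant end of the path.

A: Of every 100 steps computed alike whose labelled atoms bear about as much charge, signs aside, at the transition state, acetonitrile in the conductor-like model lowers the barrier in 51, leaves it about the same in 33 and raises it in 16: this step is one of the 51 with the lower barrier; in SMD acetonitrile leaves this step's barrier about the same.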